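`C[Se@@:4](=[O:7])[C:9]1([CH2:5]C#N)CCCCCC1`

One bond has to be made and two have to be broken: H5-O7 forms, H5-C5 breaks and C9-Se4 breaks, as drawn in `C[Se@@:4](=[O:7])[C:9]1([CH2:5]C#N)CCCCCC1>>C[Se:4][OH:7].N#C[CH:5]=[C:9]1CCCCCC1`. As drawn, from left to right, this step is a selenoxide syn elimination. Trust the drawing and nothing beyond it. The reactant carries a seven-membered carbon ring. Its ring atom C9 bears Se4 and C5, and C5 bears H5 and the cyano group. Se4 carries a methyl group and is double-bonded to O7. On the right of the arrow the former H5 sits on O7, Se4 has parted from C9 and keeps the methyl group and O7, Se4-O7 drops to a single bond, and C5-C9 rises to a double bond. What stands between the two sides needs numbers.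

Bond orders are Wiberg bond orders in the IAO basis. The setting, unless another is named: electronic energy, B3LYP-D3(BJ)/def2-SVP, the gas phase, with a barrier measured from the minimum at the reactant end of the path. Look at H5, and at the pair C9 and Se4. How far does H5 stand from O7, how far from C5, and how far is Se4 from C9? The point at 1% of the stretch of the path in which the bonds change has an electronic energy at B3LYP-D3(BJ)/def2-SVP in the gas phase of 2.9 kcal/mol above the minimum at the reactant end of the path, with 1.86 Å for H5-O7 (bond order 0.08), 1.12 Å for H5-C5 (0.83), 2.17 Å for C9-Se4 (0.74).

Where does the transition state lie? The transition state comes at 31% of the stretch of the path in which the bonds change. How high is it? The climb comes out as a barrier that comes to 11.9 kcal/mol above the minimum at the reactant end of the path, in electronic energy at B3LYP-D3(BJ)/def2-SVP in the gas phase. Beside it stands a barrier that comes to 17.9 kcal/mol above the minimum at the reactant end of the path, in electronic energy at ωB97M-V/def2-TZVP//B3LYP-D3(BJ)/def2-SVP in the gas phase.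

Two of the bonds share H5. Do H5-C5 and H5-O7 change together, or does one run ahead of the other? Along the path H5-C5 and H5-O7 change together. And at the transition state itself, is either of them further along? At the transition state, H5-C5 and H5-O7 are about equally far along. How far have the three bonds come, on average, at that saddle point? The three forming and breaking bonds have made 43% of their change in bond order at the transition state, on average: by that measure (under 40% early, over 60% late) it is central; where it lies on the way, in per cent of the stretch, is another measure. What of C9-Se4: does it keep pace with the two bonds at H5 at the transition state? At the transition state, H5-O7 is further along than C9-Se4, and H5-C5 is further along than C9-Se4 at the transition state.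

The path runs in one stage. Where in the stretch does each bond reach the midpoint of its change? H5-O7 has made half of its change by 32% of the stretch of the path in which the bonds change; H5-C5 has made half of its change by 32% of that stretch; C9-Se4 has made half of its change by 41% of that stretch.

Look at C5 and Se4 once more. How far does H5 now stand from C5, and Se4 from C9? The point at 98% of the stretch of the path in which the bonds change has an electronic energy at B3LYP-D3(BJ)/def2-SVP in the gas phase of 6.5 kcal/mol below the minimum at the reactant end of the path, with 0.98 Å for H5-O7 (bond order 0.82), 2.05 Å for H5-C5 (0.05), 2.89 Å for C9-Se4 (0.09). The point at 98% of that stretch is not the path's end: its energy stands 5.7 kcal/mol above the minimum at the product end of the path. The calculation gives a reaction energy of -12.2 kcal/mol between the minima at the two ends of the path, in electronic energy at B3LYP-D3(BJ)/def2-SVP in the gas phase.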